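The forecaster could see the structures, the bonds that change, the level and the medium; it could see no number from the calculation. What it had in front of it can be read by anyone. The step as drawn is `CC(C)[CH-:6][N+:2](C)(C)[CH2:4][CH3:7]>>[CH2:7]=[CH2:4].CC(C)[CH2:6][N:2](C)C`.

As drawn, from left to right, this step is an alpha',beta elimination of a free ammonium ylide over five centres, the ylide carbon taking the beta hydrogen, giving an alkene and a tertiary amine.

What do the structures offer? C6 bears the negative formal charge and is bonded directly to N2, which bears the positive one. C6 also carries an isopropyl group. N2 carries two methyl groups and an ethyl group, made up of C4 and C7, and H7 is one of the hydrogens on C7. Across the arrow, H7-C6 forms, H7-C7 breaks and C4-N2 breaks, while C7-C4 rises to a double bond. Ethene leaves, and N2 ends as a neutral amine nitrogen.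

What barrier should such a step have? The forecaster reasoned that the ylide was a high-energy species and that the neutral amine and ethene were comparatively very stable. It thought that this contrast should keep the barrier from the ylide minimum down. It also reasoned that C4-N2 would have to stretch in concert with the hydrogen transfer, and that this should keep the climb from being trivial.

Where should H7 stand at the saddle point? The forecaster reasoned that a hydrogen transfer between two carbons in a strongly exothermic step should leave H7 closer to C7 than to C6. It expected C4-N2 to be clearly stretched by then. The forecaster judged the transition state central, weighing that stretch against the position of the hydrogen.

Now the energies. The level is ωB97M-V/def2-TZVP//B3LYP-D3(BJ)/def2-SVP in the gas phase and the energies are given in electronic energy, unless something else is named; a barrier is counted from the minimum at the reactant end of the path. The path crosses a saddle point with a single imaginary frequency of 302i cm-1, and the path has a single stage.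

How much energy does the whole step release, and how high is the climb? Between its two ends the step comes out at a reaction energy of -42.0 kcal/mol in electronic energy between the minima at the two ends of the path at ωB97M-V/def2-TZVP//B3LYP-D3(BJ)/def2-SVP in the gas phase. For the climb, the calculation gives a barrier of 11.5 kcal/mol in electronic energy above the minimum at the reactant end of the path at ωB97M-V/def2-TZVP//B3LYP-D3(BJ)/def2-SVP in the gas phase. The blind forecast of 17.0 kcal/mol for the barrier in electronic energy above the minimum at the reactant end of the path at ωB97M-V/def2-TZVP//B3LYP-D3(BJ)/def2-SVP in the gas phase lies 5.5 kcal/mol over the calculated value.

Where does H7 stand? On the side of the new bond, the optimised structures have H7-C6 measuring 1.10 Å at the product end of the path and H7-C6 measuring 2.04 Å at the transition state. The forecast of 1.45 Å for H7-C6 is 0.59 Å shorter than the calculated value.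

The bond that H7 is leaving comes next, with H7-C7 measuring 1.10 Å at the reactant end of the path and then H7-C7 measuring 1.14 Å at the transition state. The forecast of 1.32 Å for H7-C7 is 0.18 Å longer than the calculated value.

And the carbon-nitrogen bond? Its geometry shows C4-N2 measuring 1.52 Å at the reactant end of the path and then C4-N2 measuring 1.79 Å at the transition state.

What do the electrons say at that point? The charges are IAO charges and the bond orders are of Wiberg's kind, in the IAO basis, at B3LYP-D3(BJ)/def2-SVP. The saddle point has a bond order of 0.12 for H7-C6 at the transition state, a bond order of 0.82 for H7-C7 and a bond order of 0.65 for C4-N2. The ylide carbon carries a charge of -0.53 e on C6 at the reactant end of the path and then a charge of -0.42 e on C6 at the transition state. The carbon bonded to N2 in the reactant carries a charge of -0.12 e on C4 at the reactant end of the path and then a charge of -0.20 e on C4 at the transition state.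

Which motion makes up the crossing itself? C4-N2 makes up 79% of the stretching of the three forming and breaking bonds in the imaginary mode, and H7-C6 makes up 20% of the stretching of the three forming and breaking bonds in the imaginary mode.

How do the bonds run against each other? As for the sequence, along the path H7-C6 lags behind C4-N2, while along the path H7-C7 and H7-C6 change together.

How far has each bond come at the saddle point? H7-C6 stands at 11% of its change in bond order at the transition state, H7-C7 stands at 12% of its change in bond order, and C4-N2 stands at 30% of its change in bond order. The three forming and breaking bonds have made 18% of their change in bond order on average. The blind forecast that the transition state would be central does not hold: the saddle point is early.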